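In `c1ccc([C@H:5]([CH:1]=[CH2:6])[O:7][C:8]#[N:4])nc1>>c1ccc(/[CH:5]=[CH:1]/[CH2:6][N:4]=[C:8]=[O:7])nc1` the bond to be made is N4-C6 and the bond to be broken is O7-C5. The step drawn here, read from left to right, is a [3,3]-sigmatropic rearrangement of an allylic cyanate or thiocyanate to an isocyanate or isothiocyanate. The reactant `[CH2:6]=[CH:1][C@H:5]([O:7][C:8]#[N:4])c1ccccn1` is built around C5, a stereocentre drawn with a definite configuration. C5 bears four groups: a hydrogen, the oxygen O7, a vinyl group joined through C1, and a pyridine ring. That ring has six atoms as drawn, and it is attached to C5 through the ring carbon next to the ring nitrogen. In the vinyl group, C1 carries one hydrogen and a double bond to C6, a methylene end with two hydrogens. O7 links C5 to the cyano group, in which C8 carries a triple bond to N4. The reacting atoms thus run in a chain from C6 through C1, C5, O7 and C8 to N4, and the new bond joins the two ends of that chain. At the saddle point these atoms form a ring of six atoms. Four further bonds change their order in the same step. C8-O7 rises to a double bond, and N4-C8 drops to a double bond. C5-C1 rises to a double bond, and C1-C6 drops to a single bond. The product `[O:7]=[C:8]=[N:4][CH2:6]/[CH:1]=[CH:5]/c1ccccn1` has a new trans double bond between C5 and C1, with C5 now bearing the pyridine ring and one hydrogen. C6 is now a methylene group on N4, and O7 is the terminal atom of the new isocyanate group. Counted from the reactant at its lowest located minimum: electronic energies, gas phase, geometries from B3LYP-D3(BJ)/def2-SVP throughout. Between B3LYP-D3(BJ)/def2-SVP and B3LYP-D3(BJ)/def2-TZVP this step's barrier moves by -2.2 kcal/mol: from 9.4 kcal/mol to 7.2 kcal/mol. Its class, 165 steps computed alike, has a median of -2.1 kcal/mol for that change, with eight of ten from -2.6 kcal/mol to -0.8 kcal/mol: this step lies inside that span. In eight of ten or more of these steps the class's median, added to the barrier at B3LYP-D3(BJ)/def2-SVP, gave the barrier at B3LYP-D3(BJ)/def2-TZVP to within 1.3 kcal/mol: on a next step of the class computed alike allow for that much. For this step the sum is 7.3 kcal/mol and the barrier at B3LYP-D3(BJ)/def2-TZVP 7.2 kcal/mol: 0.1 kcal/mol apart, within the allowance; with nothing added the two barriers lie 2.2 kcal/mol apart; this step is itself among the 165 steps counted.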